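`[H]/N=[C:2](\[O:3]C)[CH:5](C)[C:7]#N`

Four atoms, C2, O3, C7 and C5, make up the ring of reacting atoms at the saddle point of `[H]/N=[C:2](\[O:3]C)[CH:5](C)[C:7]#N>>C[CH:5]=[C:2]=N.C[O:3][C:7]#N`. In the reactant `[H]/N=[C:2](\[O:3]C)[CH:5](C)[C:7]#N` the carbon C2 bears an imino nitrogen, the methoxy oxygen O3 and the carbon C5. C5 in turn holds a methyl group, a hydrogen and the cyano carbon C7. O3 and C7 are three bonds away from each other through C2 and C5, so a link between them closes the four-membered array. In this step O3-C7 forms, C5-C7 breaks and C2-O3 breaks. C5-C2 rises to a double bond. The cyano group thus passes from carbon to oxygen, and the molecule comes apart into two fragments: `C[CH:5]=[C:2]=N`, in which C2 holds two double bonds, and `C[O:3][C:7]#N`, in which the methoxy oxygen carries the cyano group.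

The saddle point and the minima on both sides of it were optimised at B3LYP-D3(BJ)/def2-SVP; every other level enters as a single point on those geometries. How high is the barrier of this exchange, and how does the number depend on the level that is named with it? As a convention for what comes next, barriers are counted from the minimum at the reactant end of the path; unless something else is named they are given in electronic energy, in the gas phase, at B3LYP-D3(BJ)/def2-SVP. For the climb to the saddle point, on the geometries optimised at B3LYP-D3(BJ)/def2-SVP, the saddle point's and those of the minima on both sides, the barrier in electronic energy above the minimum at the reactant end of the path in the gas phase comes to 80.3 kcal/mol at B3LYP-D3(BJ)/def2-SVP, 80.3 kcal/mol at B3LYP/def2-SVP, 87.6 kcal/mol at M06-2X/def2-TZVP and 85.7 kcal/mol at ωB97M-V/def2-TZVP.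

How does the energy of the two fragments compare with that of the reactant? At the geometry's own level the step has a reaction energy of 44.4 kcal/mol in electronic energy between the minima at the two ends of the path at B3LYP-D3(BJ)/def2-SVP in the gas phase. With the dispersion term left out, the calculation finds a reaction energy of 43.6 kcal/mol in electronic energy between the minima at the two ends of the path at B3LYP/def2-SVP//B3LYP-D3(BJ)/def2-SVP in the gas phase. The next single point yields a reaction energy of 45.1 kcal/mol in electronic energy between the minima at the two ends of the path at M06-2X/def2-TZVP//B3LYP-D3(BJ)/def2-SVP in the gas phase. The remaining single point comes to a reaction energy of 46.8 kcal/mol in electronic energy between the minima at the two ends of the path at ωB97M-V/def2-TZVP//B3LYP-D3(BJ)/def2-SVP in the gas phase.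

What do the shifts against the geometry's own level amount to? As for dispersion, at B3LYP-D3(BJ)/def2-SVP, in electronic energy, the D3(BJ) dispersion term moves the barrier, counted from the minimum at the reactant end of the path, by 0.0 kcal/mol, which counts as about the same. Going from B3LYP-D3(BJ)/def2-SVP to M06-2X/def2-TZVP//B3LYP-D3(BJ)/def2-SVP, in electronic energy in the gas phase, raises the barrier, counted from the minimum at the reactant end of the path, by 7.3 kcal/mol. Going from B3LYP-D3(BJ)/def2-SVP to ωB97M-V/def2-TZVP//B3LYP-D3(BJ)/def2-SVP, in electronic energy in the gas phase, raises the barrier, counted from the minimum at the reactant end of the path, by 5.4 kcal/mol.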